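Student: How high is the barrier for moving the hydroxyl group across the alkyne in this molecule, and what does the transition state look like?

Let us begin with what a forecaster had in hand when asked the same thing. It saw the two drawn structures, `C[CH:2]([C:8]#[C:3]O)[OH:6]` and `C[CH:2]=[C:8]=[C:3](O)[OH:6]`, the list of bonds that change, and the method and medium to be used. It saw no energy, no distance and no geometry from the calculation.

The structures themselves say this. O6 sits on C2, the carbon that also bears the methyl group. C2 is joined to C8, and C8 carries a triple bond to C3, which bears a hydroxyl group of its own. In the product O6 sits on C3. So C2-O6 breaks and O6-C3 forms. C3-C8 drops to a double bond, and C2-C8 rises to a double bond. The reacting atoms C2, C8, C3 and O6 form a ring of four atoms at the transition state.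

From there the forecaster reasoned that O6 would have to bridge the two end carbons of the three-carbon unit while staying attached to the frame. It argued that a shift of this kind should have no easy orbital pathway, so that the cost should be very high. The forecaster thought that the methyl group on C2 and the hydroxyl group on C3 would give some relief. It expected this relief to be outweighed by the tight ring and the loss of the triple bond. The forecaster judged the product to be not markedly more stable than the starting material, so it expected a transition state in the middle of the path. Both carbon-oxygen contacts should then be stretched beyond a normal single bond to like lengths, and the forecaster expected the breaking one to be the slightly shorter of the two.

Now to the calculation, geometry before energy. The starting point has C2-O6 at 1.42 Å at the reactant end of the path. At the saddle point the optimised structure has C2-O6 at 1.78 Å at the transition state. On this distance, the forecast of 1.93 Å for C2-O6 is 0.15 Å longer than the calculated value and counts as a hit. The other contact of O6 appears as O6-C3 at 1.71 Å, and its end value is O6-C3 at 1.37 Å at the product end of the path. The blind forecast of 2.00 Å for O6-C3 at the transition state is 0.29 Å longer than the calculated value. The guess that the breaking contact would be the shorter one does not hold: at the transition state C2-O6 is slightly longer than O6-C3.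

How far have the two bonds come at that point? A convention is needed here: the bond orders are of Wiberg's kind, in the IAO basis and the charges are IAO charges, at B3LYP-D3(BJ)/def2-SVP. For the one bond, O6-C3 has made 53% of its change in bond order at the transition state; for the other, C2-O6 has made 44% of its change in bond order. Over both, the two forming and breaking bonds have made 48% of their change in bond order on average. Regarding the place of the saddle point on the path, the blind forecast that the transition state would be central holds: the saddle point is central.

Last, your question about the height. One more convention: energies are given in electronic energy at ωB97M-V/def2-TZVP//B3LYP-D3(BJ)/def2-SVP in the gas phase, unless something else is named, and a barrier is counted from the minimum at the reactant end of the path. The climb comes out as a barrier in electronic energy above the minimum at the reactant end of the path at ωB97M-V/def2-TZVP//B3LYP-D3(BJ)/def2-SVP in the gas phase that comes to 54.6 kcal/mol. Against that figure, the blind forecast of 58.0 kcal/mol for the barrier in electronic energy above the minimum at the reactant end of the path at ωB97M-V/def2-TZVP//B3LYP-D3(BJ)/def2-SVP in the gas phase lies 3.4 kcal/mol over the calculated value.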